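Study notes for later me, on this one step: `COC[C:7]#[N+:2][S-:1].COC(=O)[C:4]#[C:9]C(F)(F)F>>COC[c:7]1[n:2][s:1][c:4](C(=O)OC)[c:9]1C(F)(F)F`.

Two bonds have to be made, C7-C9 and S1-C4, and the drawing has no bond that breaks. Two more bonds are in play, C7-N2 and C9-C4: each is drawn triple on the left and stands as a ring bond on the right. That makes four bonds to watch, two new and two already there.

Now the partners, atom by atom. On the left, N2 sits between C7 and S1, and the drawing puts a formal plus on N2 and a formal minus on S1. C7 carries the methoxymethyl group. In the alkyne, C4 carries the ester group and C9 the trifluoromethyl group. Both partners are open chains, and no hydrogen moves anywhere in the drawing. The labels fix the orientation: C7 meets C9, and S1 meets C4. Going round the ring on the right, the atoms run C7, N2, S1, C4, C9 and back to C7. The product is a five-membered ring with three substituents, one on each of its three carbons, and all three groups stay where they were drawn.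

The step drawn here, read from left to right, is a 1,3-dipolar cycloaddition of a nitrile sulfide to an alkyne.

Some conventions for the numbers: energies are given in electronic energy at B3LYP-D3(BJ)/def2-SVP in the gas phase, unless something else is named, and a barrier is counted from the complex of the two partners. Also, by bond order is meant the Wiberg bond order in the IAO basis, by charge the IAO charge.

What do C7-C9 and S1-C4 look like near the reactant end? At 1% of the stretch of the path in which the bonds change the electronic energy at B3LYP-D3(BJ)/def2-SVP in the gas phase is 5.1 kcal/mol above the complex of the two partners, with C7-C9 at 2.72 Å (bond order 0.06), S1-C4 at 2.99 Å (0.07).

Where does the transition state lie? The transition state lies at 26% of the stretch of the path in which the bonds change. Judged by how far the bond changes have come, the transition state is early.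

How high is that saddle point? In the calculation it stands at a barrier of 7.9 kcal/mol in electronic energy above the complex of the two partners at B3LYP-D3(BJ)/def2-SVP in the gas phase. On the same geometry, the second level gives a barrier of 10.4 kcal/mol in electronic energy above the complex of the two partners at ωB97M-V/def2-TZVP//B3LYP-D3(BJ)/def2-SVP in the gas phase.

Do C7-C9 and S1-C4 change together or one after the other? Along the path the bonds change in one stage. At the transition state, C7-C9 and S1-C4 are about equally far along. Bond by bond, C7-C9 reaches half of its change at 50% of the stretch of the path in which the bonds change, and S1-C4 reaches half of its change at 56% of that stretch.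

Now C7-C9 and S1-C4 once more, at a point past the saddle: at 49% of the stretch of the path in which the bonds change the electronic energy at B3LYP-D3(BJ)/def2-SVP in the gas phase is 0.1 kcal/mol above the complex of the two partners, with C7-C9 at 1.97 Å (bond order 0.60), S1-C4 at 2.52 Å (0.48).

At 49% of that stretch the path is not yet at its end: the energy there lies 78.6 kcal/mol above the minimum at the product end of the path. The calculation gives a reaction energy of -78.5 kcal/mol in electronic energy between the minima at the two ends of the path at B3LYP-D3(BJ)/def2-SVP in the gas phase. This step's reaction energy is better taken from ωB97M-V/def2-TZVP, which on the same geometries gives -86.4 kcal/mol.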